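Which bonds have to be made and broken in `N/[CH:7]=[C:6](/O)C[C:8](O)=[O:3]>>N[CH:7]1[O:3][C:8]2(O)C[C:6]21O`?

C8-C6 and C7-O3 are the two bonds to be made. The steps of one class all share one pattern of changing bonds between the same elements; in this step a carbon-carbon bond forms, a carbon-oxygen bond forms, a carbon-carbon double bond becomes a single bond and a carbon-oxygen double bond becomes a single bond; the members are steps that start from one molecule, taken from a public data set and computed anew. In the steps of one class the same bonds change and the same ones share an atom; the members have at most 9 non-hydrogen atoms.

Take the reactant along its chain of four carbons. C7 stands at one end and bears the amino group and one hydrogen. A double bond joins it to C6, which bears a hydroxyl group and is bonded to the methylene carbon. That methylene carbon is bonded to C8, the carbon of the carboxylic acid group at the other end of the chain, and C8 holds O3 as its carbonyl oxygen beside a hydroxyl group. C6 and C8 are both bonded to the methylene carbon, so the new C8-C6 bond closes a three-membered ring with it. C7-O3 forms across the chain, while C6-C7 and C8-O3 each drop to a single bond. At the saddle point the reacting atoms C6, C7, O3 and C8 form a ring of four atoms. The product `N[CH:7]1[O:3][C:8]2(O)C[C:6]12O` holds two rings that share the C8-C6 bond, the second of them running through C7 and O3, and O3 is now a ring oxygen between C7 and C8.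

In this class one molecule passes through the saddle point; level, geometries and harmonic frequencies: B3LYP-D3(BJ)/def2-SVP, gas phase; both barriers count from the minimum at the reactant end of the path. No vibration is ever at rest; what all of them keep at absolute zero is the zero-point energy, and its change enters the barrier. In electronic energy the barrier is 71.8 kcal/mol, with zero-point energy 70.3 kcal/mol: this step's correction comes to -1.5 kcal/mol. -1.6 kcal/mol is the median correction over 107 of the class's steps, and -2.5 kcal/mol to -1.0 kcal/mol holds four in five of them; the step told here lies inside that range. With 1.6 kcal/mol taken off, the electronic barrier met the barrier with zero-point energy within 0.9 kcal/mol in at least four of five counted steps; the same serves for a further step of the class. On this step the rule predicts 70.2 kcal/mol, the calculation finds 70.3 kcal/mol, 0.1 kcal/mol away, inside the margin.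

How often such an estimate holds was counted on some computed cases of the class; for further cases it may hold less often.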